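I start from the drawing: `FC(F)(F)[C:3]([CH:5]=[CH2:1])=[CH2:6].c1cncc(C[CH:9]=[O:8])c1>>FC(F)(F)[C:3]1=[CH:5][CH2:1][O:8][C@H:9](Cc2cccnc2)[CH2:6]1`. C3 carries the trifluoromethyl group. C6 is a methylene end next to C3. C1 is the other methylene end, bonded to C5. C9 is the aldehyde carbon, double-bonded to O8. A methylene links C9 to a pyridine ring.

As drawn, from left to right, this step is a hetero-Diels-Alder reaction of a diene with a heterodienophile.

Two bonds form: C6-C9 and C1-O8. C9-O8 drops to a single bond. C6-C3 and C5-C1 each drop to a single bond. C3-C5 rises to a double bond. I count the new ring: C3, C5, C1, O8, C9, C6. That makes six atoms. The path is endo.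

What would one expect from these structures alone? The forecaster reasoned that the trifluoromethyl group would lower the frontier orbitals of the diene. It reasoned that the aldehyde should be an electron-poor partner as well. The forecaster concluded that the orbital match would be mediocre. It assumed that no catalyst would help. A hard climb should result.

And the energy of the whole step? The forecaster reasoned that two pi bonds would trade for two sigma bonds. It expected a release of energy. It thought the strong carbonyl pi bond would keep that release below an all-carbon case. It judged that the trifluoromethyl group would not add much.

Now I need real energies. Here the level is ωB97M-V/def2-TZVP//B3LYP-D3(BJ)/def2-SVP in the gas phase, energies are told in electronic energy and a barrier is measured from the separated molecules, save where something else is named.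

I take the climb first. The calculation gives a 23.8 kcal/mol barrier at ωB97M-V/def2-TZVP//B3LYP-D3(BJ)/def2-SVP in the gas phase, in electronic energy, above the separated molecules.

The blind forecast of 30.0 kcal/mol for the barrier in electronic energy above the separated molecules at ωB97M-V/def2-TZVP//B3LYP-D3(BJ)/def2-SVP in the gas phase proved 6.2 kcal/mol too high.

I keep the geometries and change the method. Keeping the structures of the saddle point and of the minima on both sides as B3LYP-D3(BJ)/def2-SVP gave them, the barrier in electronic energy above the separated molecules in the gas phase is 16.6 kcal/mol at B3LYP-D3(BJ)/def2-SVP, 20.2 kcal/mol at ωB97X-D/def2-SVP, 24.8 kcal/mol at ωB97X-D/def2-TZVP and 23.8 kcal/mol at ωB97M-V/def2-TZVP.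

I take the shifts one at a time. Going from B3LYP-D3(BJ)/def2-SVP to ωB97X-D/def2-SVP//B3LYP-D3(BJ)/def2-SVP, in electronic energy in the gas phase, raises the barrier, counted from the separated molecules, by 3.6 kcal/mol. Going from B3LYP-D3(BJ)/def2-SVP to ωB97X-D/def2-TZVP//B3LYP-D3(BJ)/def2-SVP, in electronic energy in the gas phase, raises the barrier, counted from the separated molecules, by 8.2 kcal/mol.

I go on to where the step leads.

The path ends with a reaction energy of -26.5 kcal/mol at ωB97M-V/def2-TZVP//B3LYP-D3(BJ)/def2-SVP in the gas phase, in electronic energy, between the minima at the two ends of the path.

The same minima carry a reaction energy of -24.8 kcal/mol at B3LYP-D3(BJ)/def2-SVP in the gas phase, in electronic energy, between the minima at the two ends of the path.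

The separate molecules give a reaction energy of -32.3 kcal/mol at ωB97M-V/def2-TZVP//B3LYP-D3(BJ)/def2-SVP in the gas phase, in electronic energy, between the separate, relaxed molecules of the two sides.

The blind forecast of -16.0 kcal/mol for the reaction energy in electronic energy between the separate, relaxed molecules of the two sides at ωB97M-V/def2-TZVP//B3LYP-D3(BJ)/def2-SVP in the gas phase proved 16.3 kcal/mol too high.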